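Which bonds have to be made and broken in `CO[C:8](=[S:9])[O:6][c:4]1ccc(-c2ccncc2)cc1>>CO[C:8]([S:9][c:4]1ccc(-c2ccncc2)cc1)=[O:6]`?

As drawn, from left to right, this step is a 1,3 shift of an aryl group from oxygen to sulfur in O-aryl thiono compounds.

The bond to be made is C4-S9, between a ring carbon and sulfur. The bond to be broken is C4-O6, which joins that ring carbon to oxygen. The drawing changes at C8 as well: C8-S9 drops to a single bond, and O6-C8 rises to a double bond.

What is the molecule on the left? Its centre is C8, which carries a methoxy group, a double bond to S9 and a single bond to O6. O6 links C8 to C4 of a benzene ring. S9 is a terminal atom here, with C8 as its one neighbour.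

What does the benzene ring carry besides O6? At the position para to C4 stands a pyridine ring, attached through the carbon opposite its nitrogen.

What is the molecule on the right? Here C8 carries the methoxy group, a double bond to O6 and a single bond to S9. S9 links C8 to C4, and O6 is the terminal atom, with C8 as its one neighbour.

What sits at the reacting carbons? C4 bears no hydrogen, and two ring carbons are its other neighbours. C8 bears no hydrogen either, and on each side all three of its neighbours are heteroatoms. Neither molecule carries a formal charge.

The geometries come from B3LYP-D3(BJ)/def2-SVP and stay the same at both levels; all energies are electronic energies in the gas phase; by reaction energy is meant the difference between the reactant and the product, each at its lowest located minimum.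

From B3LYP-D3(BJ)/def2-SVP to ωB97M-V/def2-TZVP this step's reaction energy goes from -13.1 kcal/mol to -14.8 kcal/mol: the reaction energy shifts by -1.7 kcal/mol.

Over 253 counted steps of this class, shifts run from -1.9 kcal/mol to -1.0 kcal/mol in eight cases of ten, with a median of -1.4 kcal/mol; this step, one of those counted, lies inside that span.

Given a further step of the class, the reaction energy at ωB97M-V/def2-TZVP is estimated as the one at B3LYP-D3(BJ)/def2-SVP less 1.4 kcal/mol, with a margin of 0.5 kcal/mol, as far as that span reaches from the median; the margin is on the shift between the two levels alone, not on how accurate either level is.

Applied to this step, the rule turns -13.1 kcal/mol into -14.5 kcal/mol (less 1.4 kcal/mol); the calculation at ωB97M-V/def2-TZVP has -14.8 kcal/mol, 0.3 kcal/mol away, inside the margin; the rule aside, 1.7 kcal/mol separates the value at B3LYP-D3(BJ)/def2-SVP from the value at ωB97M-V/def2-TZVP.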